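Reading `C[N:4]1[C:2](=[O:5])[C:9](=[O:8])[CH:10]=[C:3]1c1ccc(-c2ccoc2)cc1>>C/[N:4]=[C:3](\c1ccc(-c2ccoc2)cc1)[CH:10]=[C:9]=[O:8].[C-:2]#[O+:5]` as drawn, start with what sits on the ring: N4 carries a methyl group, C3 carries the aryl group, a phenyl ring with a furan ring at its para position, and C10 carries one hydrogen. As drawn, from left to right, this step is a loss of carbon monoxide from a pyrrole-2,3-dione to an imidoylketene.

The reactant has a five-membered ring made of N4, C2, C9, C10 and C3. C2 and C9 are neighbouring ring carbons, and each is a carbonyl carbon. C2 holds O5 and is bonded to N4, an amide unit. C9 holds O8 and is bonded to C10, a ketone unit. The ring's carbon-carbon double bond is C10-C3, and C3 is bonded to N4 as well. N4 therefore has three carbon neighbours: the methyl carbon, C2 and C3. C2 has no hydrogen and no group outside the ring apart from O5.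

Two bonds break, N4-C2 and C2-C9, and both are ring bonds at C2. With both gone, C2 and O5 stand alone as a separate molecule, and C2-O5 rises to a triple bond. No bond between two new partners forms on this step; the remaining changes are changes of order among atoms that were already bonded. The five-membered ring is gone, and the four ring atoms left over form an open chain, with the methyl group on one end and O8 on the other. N4-C3 rises to a double bond, the new imine unit, with the aryl group still on C3. C10-C3 drops to a single bond. C9-C10 rises to a double bond, and C9-O8 is drawn double on both sides, which gives C9 its two double bonds, the new ketene end.

Both barriers count from the reactant at its lowest located minimum, at B3LYP-D3(BJ)/def2-SVP, with geometries and harmonic frequencies of that level, as an ideal gas at 298.15 K and 1 atm; in this class one molecule passes through the saddle point. From electronic to Gibbs free energy a barrier adds three changes: zero-point energy, thermal enthalpy, and entropy times minus the temperature. The barrier goes from 45.7 kcal/mol in electronic energy to 40.8 kcal/mol in free energy: by -4.9 kcal/mol. By itself the entropy term is -2.1 kcal/mol: on one molecule's way to the saddle point, translation and nearly all rotation stay as they were. 176 reactions counted for the class: a median correction of -4.8 kcal/mol, four in five between -5.5 kcal/mol and -4.2 kcal/mol; here it lies inside that range. What to try on a further reaction of the class: take off 4.8 kcal/mol, allow a margin of 0.7 kcal/mol; at least four cases in five stayed inside that. Here: 45.7 kcal/mol less 4.8 kcal/mol leaves 40.9 kcal/mol, against 40.8 kcal/mol computed: 0.1 kcal/mol apart, inside the margin.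

How often such an estimate holds was counted on some computed cases of the class; for further cases it may hold less often.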